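A: How far can the median of a class stand in for one of its members? I have a case to try it on.
B: Draw the case, then.
A: The reactant is `CNc1cc[nH]n1`, with labels `c1cc([NH:9][CH3:2])n[nH]1`. A pyrazole ring of five atoms carries an exocyclic nitrogen, N9. That nitrogen bears one hydrogen and a methyl carbon, C2.
B: And the product?
A: `c1cc([NH2+:9][CH2-:2])n[nH]1`. H2 has left C2 and now sits on N9. C2 is drawn with a negative formal charge, N9 with a positive one. The ring atoms are drawn as they were.
B: So two bonds change.
A: Yes. C2-H2 breaks. N9-H2 forms. C2 and N9 are neighbours, so the hydrogen moves between two bonded atoms, and the reacting atoms form a ring of three atoms at the transition state.
B: Before the height, say what your energies mean.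
A: The convention runs like this: unless something else is named, an energy here is an electronic energy at ωB97M-V/def2-TZVP on geometries from B3LYP-D3(BJ)/def2-SVP in the gas phase, and a barrier is counted from the minimum at the reactant end of the path.
B: How high is the climb for this shift?
A: For this molecule the calculation finds a barrier of 84.9 kcal/mol in electronic energy above the minimum at the reactant end of the path at ωB97M-V/def2-TZVP//B3LYP-D3(BJ)/def2-SVP in the gas phase.
B: And where does the path end?
A: The charge-separated product comes with a reaction energy of 67.5 kcal/mol in electronic energy between the minima at the two ends of the path at ωB97M-V/def2-TZVP//B3LYP-D3(BJ)/def2-SVP in the gas phase. As for the place of the top along the path, the saddle point is late.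
B: Now the class. What makes it one, and over which reactions is it counted?
A: I will take the two questions in turn.
The members of the class share this much: N9-H2 forms, and C2-H2 breaks, from one reactant molecule, in the data set of Grambow, Pattanaik and Green, computed anew at B3LYP-D3(BJ)/def2-SVP. Nothing else is shared by rule.
The numbers of the class are counted over 52 of the reactions of this class from the data set of Grambow, Pattanaik and Green that we have computed anew, drawn by lot, each with a path of our own that joins its two ends.
B: What is the anchor?
A: The card has a median barrier of the class of 75.6 kcal/mol in electronic energy above the minimum at the reactant end of the path. Toward its bottom edge stands a 10th-percentile barrier of the class of 64.9 kcal/mol.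
B: A median that includes the case itself tells me nothing. What comes out when the case is taken away?
A: Here the class card's estimate of 75.3 kcal/mol for the barrier in electronic energy above the minimum at the reactant end of the path at ωB97M-V/def2-TZVP//B3LYP-D3(BJ)/def2-SVP in the gas phase, made without this reaction, came out 9.6 kcal/mol too low.
B: How good is such a card across its own set?
A: Tested on itself, the card shows a mean absolute error of 8.9 kcal/mol for the card's own estimate of the barrier in electronic energy (the median of the other members), each member left out in turn. Counted another way, for 10% of the members the left-out estimate lies within two kcal/mol of the calculated barrier.
B: Then the geometry. What does the card say about the two lengths?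
A: For the new bond it carries a median N9-H2 length of 1.18 Å at the transition states of the class and a 90th-percentile N9-H2 length of 1.25 Å. For the bond that is given up it carries a 90th-percentile C2-H2 length of 1.57 Å.
B: And for this molecule?
A: On the nitrogen side, the class card's estimate of 1.18 Å for N9-H2 at the transition state, made without this reaction, came out 0.07 Å too long. On the carbon side, the class card's estimate of 1.39 Å for C2-H2 at the transition state, made without this reaction, came out 0.09 Å too short.
B: Give me the optimised values themselves.
A: The saddle point of this reaction has lengths of 1.11 Å for N9-H2 and 1.48 Å for C2-H2 at the transition state.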